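Bonds to be made and broken, by atom label, come straight off the drawing: `C[N+:8](=[CH2:7])[C-:9](C(F)(F)F)[C:4](C1CC1)=[O:1]>>C[N:8]1[CH2:7][O:1][C:4](C2CC2)=[C:9]1C(F)(F)F`. As drawn, from left to right, this step is a ring closure of an acyl azomethine ylide to a 4-oxazoline.

C7-O1 is the one new connection: C7 and O1 are unbonded on the left and bonded on the right. Nothing is severed outright. Three drawn bonds change their order instead: N8-C7 drops to a single bond, C4-O1 drops to a single bond, and C9-C4 rises to a double bond.

The left side is one molecule, and its reacting atoms C7, N8, C9, C4 and O1 run in that order as an open chain, so the new connection joins the two chain ends. C7 is a methylene end and O1 is a carbonyl oxygen. This molecule has two formal charges on neighbouring atoms, plus on N8 and minus on C9.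

The right side is also one molecule, built on a new five-membered ring that holds one oxygen, one nitrogen, one methylene carbon and two alkene carbons. N8 and C9 carry no formal charge here, and O1 is now an ether oxygen in the ring. C9 bears the trifluoromethyl group, C4 a cyclopropyl group and N8 a methyl group.

Both reaction energies are differences between the reactant and the product, each at its lowest located minimum, product side less reactant side; a single level serves throughout, B3LYP-D3(BJ)/def2-SVP in the gas phase, for geometries and harmonic frequencies too; in this class one molecule becomes another. In electronic energy the reaction energy is -10.1 kcal/mol, with zero-point energy -8.8 kcal/mol: this step's correction comes to +1.3 kcal/mol. With the count of molecules unchanged no vibration is won from free motion or lost to it; each vibration holds zero-point energy even at absolute zero, and the correction comes from how stiff the vibrations are on either side. For the 17,607 computed steps of whatever class in which one molecule becomes another, the largest with 26 non-hydrogen atoms, the corrections have their median at 0.0 kcal/mol; -0.9 kcal/mol to +1.9 kcal/mol holds four in five; so the rule by the count of molecules reads, for a step of no known class: its electronic reaction energy unchanged, with 1.9 kcal/mol as the margin. Within the class, over 55 counted steps, the correction has its median at +1.1 kcal/mol; +0.9 kcal/mol to +1.3 kcal/mol holds four of five; this step lies at the upper end of that range. The reaction energy with zero-point energy of a further step of this class is estimated as its electronic reaction energy plus 1.1 kcal/mol, the margin being 0.2 kcal/mol, and at least four in five of the counted corrections lie that near the median; it is the correction's spread that the margin measures: how accurate the reaction energy is at this level is another matter. Here the rule by the count of molecules leaves -10.1 kcal/mol as it stands, and the calculation gives -8.8 kcal/mol: a gap of 1.3 kcal/mol, inside that rule's margin of 1.9 kcal/mol. With the class's median instead, -10.1 kcal/mol plus 1.1 kcal/mol makes -9.0 kcal/mol, 0.2 kcal/mol away from the computed -8.8 kcal/mol, inside the class's margin of 0.2 kcal/mol; the nearer estimate is the class's.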